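`N#Cc1cccc([C@:5]23O[C@H:9]([CH:6]=[CH:3]2)[C:8](C(F)(F)F)=[C:4]3C(F)(F)F)c1>>N#Cc1cccc(-[c:5]2o[cH:9][cH:6][cH:3]2)c1.FC(F)(F)[C:8]#[C:4]C(F)(F)F`

`FC(F)(F)[C:8]1=[C:4](C(F)(F)F)[C@@H:5]2O[C@H:9]1[CH:6]=[CH:3]2>>FC(F)(F)[C:8]#[C:4]C(F)(F)F.o1[cH:5][cH:3][cH:6][cH:9]1`

The two reactions shown share their class: either one, taken from left to right as drawn, is a retro-Diels-Alder loss of an alkyne from a 7-oxanorbornadiene to a furan.

One substituent separates the two cases: C5 bears a 3-cyanophenyl group in the 3-cyanophenyl member and a hydrogen atom in the hydrogen member. On the left-hand side of each reaction stands one bicyclic molecule, in which an oxygen atom bridges C5 and C9, C3 and C6 are doubly bonded, and so are C4 and C8, each of these last two carrying a trifluoromethyl group. The right-hand side holds two separate molecules: a furan, with C5 and C9 as the ring carbons joined to oxygen, and the alkyne with C4 and C8 as its triply bonded carbons. The drawing is the same for both members in every bond that changes. C5-C4 and C9-C8 break, and these are the bonds that are gone. C5-C3 and C6-C9 each rise to a double bond, C3-C6 drops to a single bond, and C8-C4 rises to a triple bond. The varied group is attached directly to C5, an atom whose bonds change, on both sides of the reaction: on the left at a bridgehead carbon of the bicycle, on the right at a furan carbon next to oxygen. The alkyne carries neither the group nor the hydrogen atom of C5. Within the 3-cyanophenyl group, the cyano group stands on the aryl ring, two ring bonds from the carbon attached to C5.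

Lower means further towards the negative; at 1.0 kcal/mol or less apart, two reaction energies are too close to call; right-hand side less left-hand side, taken between the separate, relaxed molecules of the two sides: that is either member's reaction energy; the structures of reactants and products were optimised once, in the gas phase, and both media use them; what is compared throughout is the electronic reaction energy at B3LYP-D3(BJ)/def2-SVP. The 3-cyanophenyl member's reaction energy in the gas phase amounts to 19.7 kcal/mol, the hydrogen member's to 23.4 kcal/mol; the 3-cyanophenyl member's reaction energy is the lower of the two, by 3.7 kcal/mol. In a conductor-like polarizable continuum model of toluene the 3-cyanophenyl member shows a reaction energy of 20.2 kcal/mol, the hydrogen member one of 24.1 kcal/mol: a difference of 3.9 kcal/mol, and the 3-cyanophenyl member lies lower. Subtracting the 3-cyanophenyl member's reaction energy from the hydrogen member's gives the energy of a formal exchange: the hydrogen member's reaction forwards, the 3-cyanophenyl member's backwards. The step from the gas phase to the conductor-like model of toluene changes the reaction energy of the 3-cyanophenyl member by +0.5 kcal/mol and that of the hydrogen member by +0.7 kcal/mol: the difference goes from +3.7 kcal/mol to +3.9 kcal/mol, a change of 0.2 kcal/mol. In this class, where 202 pairs of 157 reactions are counted, signs aside, the median is 0.6 kcal/mol for a reaction energy's shift and 0.2 kcal/mol for a difference's change, and 0.4 kcal/mol bounds the change in eight pairs out of ten; a lower member can be named in the gas phase in 108 pairs: in the conductor-like model of toluene the same member is lower in 101, the other in none, and the call is too close in 7; this pair is part of that count. For a pair of the class that was not counted, carry the difference in the gas phase over unchanged; eight times out of ten the difference in the conductor-like model of toluene lies within 0.4 kcal/mol of that; of the 108 ranked pairs the ranking survives in 101; the 0.2 kcal/mol of a difference compares with 0.6 kcal/mol for a reaction energy on its own: at least double; the 0.4 kcal/mol reflects how the differences scatter, not how accurate the continuum model is. For this pair the rule is off by 0.2 kcal/mol, a miss within the 0.4 kcal/mol that covers eight pairs in ten; the 3-cyanophenyl member stays the lower member, in the gas phase and in the conductor-like model of toluene.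

How often such an estimate holds was counted on some computed cases of the class; for further cases it may hold less often.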